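At the reactant end of the path the molecule is an open chain, and the drawing holds the whole step: `C/[N:6]=[CH:8]/[C:1](C1OCCO1)=[N+:9]=[N-:4]>>C[n:6]1[cH:8][c:1](C2OCCO2)[n:9][n:4]1`. The step drawn here, read from left to right, is a ring closure of an alpha-diazoimine to a 1,2,3-triazole.

Go through the left side atom by atom. C1 carries the diazo group, with N9 bound to it and N4 at the tip; N9 has the formal positive charge and N4 the formal negative one. C1 also carries the acetal ring. That ring has five members, two of them oxygens, and it is drawn unchanged on both sides of the arrow. The third neighbour of C1 is C8, which keeps its hydrogen and is double-bonded to N6, the imine nitrogen with the methyl group on it. So the chain runs N6, C8, C1, N9, N4, and its two ends are the atoms that meet.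

Left and right hold the same atoms: nothing leaves and nothing comes in. The right side has a five-membered ring of three nitrogens and two carbons, with the methyl group on one nitrogen and the acetal ring on one carbon. N6-N4 is the one bond that forms. N6-C8 and C1-N9 drop to single bonds, and C8-C1 gains double-bond character.

Anyone planning to make this triazole wants to know what the closure costs and what it pays back. As a convention, energies are given in electronic energy at B3LYP-D3(BJ)/def2-SVP in the gas phase, unless something else is named, and a barrier is counted from the minimum at the reactant end of the path. Throughout, the bond orders are of Wiberg's kind, in the IAO basis.

Look at N6 and N4 on the climb: 25% into the stretch of the path in which the bonds change, the electronic energy at B3LYP-D3(BJ)/def2-SVP in the gas phase stands at 7.9 kcal/mol above the minimum at the reactant end of the path; N6-N4 is 2.34 Å long (bond order 0.27).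

Where does the transition state lie? The transition state comes at 31% of the stretch of the path in which the bonds change.

Is that saddle point early or late? Judged by how far the bond changes have come, the transition state is early.

How high is the climb? The calculation finds a barrier in electronic energy above the minimum at the reactant end of the path at B3LYP-D3(BJ)/def2-SVP in the gas phase that comes to 7.9 kcal/mol. Beside it stands a barrier in electronic energy above the minimum at the reactant end of the path at ωB97M-V/def2-TZVP//B3LYP-D3(BJ)/def2-SVP in the gas phase that comes to 10.1 kcal/mol.

The path has a single stage.

At what place has the new bond made up half of its change? N6-N4 reaches half of its change at 62% of the stretch of the path in which the bonds change.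

Turn to N6 and N4 once more: 99% into the stretch of the path in which the bonds change, the electronic energy at B3LYP-D3(BJ)/def2-SVP in the gas phase stands at 15.3 kcal/mol below the minimum at the reactant end of the path; N6-N4 is 1.41 Å long (bond order 1.18).

Note that the point at 99% of that stretch is not the path's end: its energy stands 8.1 kcal/mol above the minimum at the product end of the path. The whole step comes with a -23.4 kcal/mol reaction energy in electronic energy between the minima at the two ends of the path at B3LYP-D3(BJ)/def2-SVP in the gas phase.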